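In the nitrile imine `C[N-:2][N+:3]#[C:5]c1ccc([N+](=O)[O-])cc1`, a methyl group sits on N2, which bears a formal negative charge, and a phenyl ring sits on C5, with a nitro group at the ring position opposite that link. N3, between them, bears a formal positive charge and is drawn with a single bond to N2 and a triple bond to C5. In the second reactant, trifluoroacetonitrile, `FC(F)(F)[C:9]#[N:7]`, a trifluoromethyl group sits on C9, and C9 is drawn with a triple bond to N7. The product side is the single molecule `C[n:2]1[n:3][c:5](-c2ccc([N+](=O)[O-])cc2)[n:7][c:9]1C(F)(F)F`. As drawn, from left to right, this step is a 1,3-dipolar cycloaddition of a nitrile imine to a cyano group.

Two bonds form. C5-N7 joins the carbon end of the nitrile imine to the nitrogen of the cyano group, and N2-C9 joins the methyl-bearing nitrogen to the cyano carbon. No bond of either reactant is lost as drawn. The product holds one five-membered ring, a triazole with three nitrogens and two carbons. Its atoms run N2, N3, C5, N7, C9, and C9 is bonded back to N2. C5-N3 and N7-C9, each drawn triple on the reactant side, are ring bonds on the product side. C5 and C9 each have two bonded neighbours in the reactants and three in the product. N7 has one neighbour in the second reactant and two in the ring. N2 and N3 bear no formal charge in the product.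

By reaction energy is meant the difference between the separate, relaxed molecules of the two sides; the two levels differ in how the energy is computed, not in the structures: the geometries are those of B3LYP-D3(BJ)/def2-SVP; the comparison is of electronic energies in the gas phase. This step's reaction energy reads -95.1 kcal/mol at M06-2X/def2-TZVP and -99.5 kcal/mol at ωB97M-V/def2-TZVP: a shift of -4.4 kcal/mol. In this class, with 76 steps counted, the median shift is -2.8 kcal/mol, with eight of ten between -3.8 kcal/mol and -1.9 kcal/mol; not among those counted, this step lies under that span. For a further step in this class, the class's rule gives that step's reaction energy at ωB97M-V/def2-TZVP as the one at M06-2X/def2-TZVP less 2.8 kcal/mol, usually to within 1.0 kcal/mol, as far as that span reaches from the median; that margin is on the change of level alone. On this step: -95.1 kcal/mol less 2.8 kcal/mol gives -97.9 kcal/mol; the calculation at ωB97M-V/def2-TZVP has -99.5 kcal/mol, 1.6 kcal/mol away, outside the margin; without the median shift the two values lie 4.4 kcal/mol apart.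

How often such an estimate holds was counted on some computed cases of the class; for further cases it may hold less often.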